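`Clc1ccccc1/[CH:5]=[CH:9]\[CH2:1][N:7]=[N+:3]=[N-:4]>>Clc1ccccc1[C@@H:5]([N:4]=[N+:3]=[N-:7])[CH:9]=[CH2:1]`

`CC(C)(C)/[CH:5]=[CH:9]\[CH2:1][N:7]=[N+:3]=[N-:4]>>CC(C)(C)[C@H:5]([CH:9]=[CH2:1])[N:4]=[N+:3]=[N-:7]`

The pair shown is made of two reactions of a single class: from left to right as drawn, a [3,3]-sigmatropic shift of an allylic azide (Winstein rearrangement) each time.

The single change between the two structures is the group on C5: a 2-chlorophenyl ring in the 2-chlorophenyl member, a tert-butyl group in the tert-butyl member. The left-hand side of each reaction is an allylic azide: C1 is a methylene carbon bonded to the azide through N7, C9 stands next to it, and C5, which carries the group and one hydrogen, is joined to C9 by the double bond. The right-hand side is an isomeric allylic azide, in which C5 is bonded to the azide through N4, and C9 and C1 make up a terminal vinyl group. C5 is a stereocentre there, drawn as one configuration. N4-C5 is the new bond, and N7-C1 is lost. C1-C9 rises to a double bond, and C9-C5 drops to a single bond. N4 is the terminal azide nitrogen on the left and the carbon-bound one on the right; N7 has the opposite place. On both sides the group stands directly on C5, an atom whose bonds change, and two bonds from C1. In the 2-chlorophenyl member the chlorine stands on the ring carbon next to the one bonded to C5.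

A reaction energy is, for both members, the difference between the reactant and the product, each at its lowest located minimum, left-hand side subtracted from right-hand side; lower means more negative or less positive, and a lower member is named only where the two differ by more than 1.0 kcal/mol; reactants and products keep the structures optimised at B3LYP-D3(BJ)/def2-SVP, at whichever level their energy is computed; neither the kind of energy nor the medium changes: each number is an electronic reaction energy in the gas phase.

At B3LYP/def2-SVP, 3.2 kcal/mol is computed as the reaction energy of the 2-chlorophenyl member, -2.6 kcal/mol as that of the tert-butyl member: the tert-butyl member is lower in reaction energy by 5.8 kcal/mol.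

Taken at B3LYP-D3(BJ)/def2-SVP, the reaction energy is 2.4 kcal/mol in the 2-chlorophenyl member's case and -3.2 kcal/mol in the tert-butyl member's; the two differ by 5.6 kcal/mol, with the tert-butyl member the lower.

The tert-butyl member's reaction energy less the 2-chlorophenyl member's equals the energy of an exchange on paper, in which the tert-butyl member's reaction runs forwards and the 2-chlorophenyl member's backwards.

From B3LYP/def2-SVP to B3LYP-D3(BJ)/def2-SVP, -0.8 kcal/mol is the shift of the 2-chlorophenyl member's reaction energy and -0.6 kcal/mol that of the tert-butyl member's; with its sign, the difference is -5.8 kcal/mol before and -5.6 kcal/mol after the change, 0.2 kcal/mol apart.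

Within the class (106 counted pairs from 82 reactions), a pair's difference changes by a median of 0.4 kcal/mol, against 0.6 kcal/mol for a reaction energy alone, both as sizes; in eight pairs out of ten the change is 0.9 kcal/mol or less; of 81 pairs with a lower member at B3LYP/def2-SVP, that member is still the lower at B3LYP-D3(BJ)/def2-SVP in 77, the other one in 1, and the call is too close in 3; this pair is part of that count.

In the case of one more pair from this class, the difference at B3LYP/def2-SVP serves as the estimate at B3LYP-D3(BJ)/def2-SVP, to within 0.9 kcal/mol eight times out of ten; in 77 of the 81 ranked pairs the lower member stays the same; one reaction energy alone shifts by 0.6 kcal/mol in the median, more than the 0.4 kcal/mol of a difference but short of double; the accuracy of either level is not what these counts test.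

This pair: a change of 0.2 kcal/mol in the difference, within the 0.9 kcal/mol that covers eight pairs in ten; at B3LYP/def2-SVP as at B3LYP-D3(BJ)/def2-SVP, the lower reaction energy belongs to the tert-butyl member.

How often such an estimate holds was counted on some computed cases of the class; for further cases it may hold less often.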